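Let us put the reactant on the board, `N#C[C@H]1C[C@@H]2[N:6]1[CH2:3]2`, and read what sits around the reacting atoms. N6 is a bridgehead nitrogen shared by a three-membered ring and a four-membered ring. C3 is the methylene carbon of the three-membered ring, bonded directly to N6 and to the other bridgehead carbon. The cyano group sits on the carbon of the four-membered ring on the other side of N6, so it is not attached to C3. The product is `N#C[C@H]1C[C@@H]2[NH+:6]1[CH-:3]2`, with a formal positive charge on N6 and a formal negative charge on C3. Two bonds change: C3-H3 breaks and N6-H3 forms. No ring bond is touched. C3, N6 and H3 make up a ring of three atoms at the transition state.

What would one expect from the drawing alone? The forecaster reasoned that a hydrogen moving between two directly bonded atoms would have to pass through a tight three-centre arrangement with poor overlap. It reasoned that the product, with its separated charges and a localized carbanion, should be a high-energy species. The forecaster thought that the cyano group could not delocalize the charge at C3. From this it expected a high barrier. The forecaster argued that the transition state should look like the product, so it guessed a late one. It expected C3-H3 to give way before N6-H3 would tighten. It also expected one continuous stage through one saddle.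

Now we walk along the path. Two conventions before any number: energies are given in electronic energy at B3LYP-D3(BJ)/def2-SVP in the gas phase, unless something else is named, and a barrier is counted from the minimum at the reactant end of the path; and charges are IAO charges and bond orders are Wiberg bond orders in the IAO basis.

We stop on the way up and look at where H3 stands between its two partners: at 27% of the stretch of the path in which the bonds change the electronic energy at B3LYP-D3(BJ)/def2-SVP in the gas phase is 55.9 kcal/mol above the minimum at the reactant end of the path, with N6-H3 at 1.43 Å (bond order 0.19), C3-H3 at 1.18 Å (0.73).

How high is the top? The calculation gives a barrier of 67.5 kcal/mol in electronic energy above the minimum at the reactant end of the path at B3LYP-D3(BJ)/def2-SVP in the gas phase. With the second functional on the same geometry we get a barrier of 67.7 kcal/mol in electronic energy above the minimum at the reactant end of the path at ωB97M-V/def2-TZVP//B3LYP-D3(BJ)/def2-SVP in the gas phase. On the height, the blind forecast of 65.0 kcal/mol for the barrier in electronic energy above the minimum at the reactant end of the path at B3LYP-D3(BJ)/def2-SVP in the gas phase came out 2.5 kcal/mol too low.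

Where on the path does that top lie? The calculation says that the transition state comes at 57% of the stretch of the path in which the bonds change. On the position, the blind forecast that the transition state would be late holds: judged by how far the bond changes have come, the transition state is late.

Next we ask about the sequence of the two bonds. For the one, C3-H3 reaches half of its change at 46% of the stretch of the path in which the bonds change, and for the other, N6-H3 reaches half of its change at 48% of that stretch. On the sequence, the blind forecast that C3-H3 would change before N6-H3 along the path stays open: the calculation does not settle it.

We go on past the top to the product end and look again at H3, at its distance to N6 and to C3, and at the energy there: at 97% of the stretch of the path in which the bonds change the electronic energy at B3LYP-D3(BJ)/def2-SVP in the gas phase is 63.4 kcal/mol above the minimum at the reactant end of the path, with N6-H3 at 1.04 Å (bond order 0.82), C3-H3 at 1.90 Å (0.05).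

That leaves the shape of the whole path, and here the blind forecast that the path would run in one stage holds: the path has a single stage.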